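`C[S@@:8]([CH2:2][C:1](Br)=[CH2:4])=[O:6]`

Start with the ring in which the bonds change: five atoms, S8, C2, C1, C4 and O6. Here is the step as drawn: `C[S@@:8]([CH2:2][C:1](Br)=[CH2:4])=[O:6]>>C[S:8][O:6][CH2:4][C:1](Br)=[CH2:2]`. Read the left side with me. S8 carries a methyl group, is double-bonded to O6 and is joined to the methylene carbon C2. C2 is joined to C1, C1 bears the bromine, and C1 is double-bonded to the terminal methylene carbon C4. Now read the right side. S8 still carries its methyl group, and it is singly bonded to O6. O6 is joined to C4, C4 is joined to C1, and C1, which keeps the bromine, is double-bonded to C2. The step drawn here, read from left to right, is a [2,3]-sigmatropic rearrangement of an allylic sulfoxide or selenoxide (the Mislow-Evans type).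

Lay the two sides next to each other and you can list the changes yourself. C4-O6 forms. C2-S8 breaks. C1-C2 rises to a double bond, C4-C1 drops to a single bond, and S8-O6 drops to a single bond. Notice that all of this runs around the one ring, and that the methyl group and the bromine stand outside it, each on the same atom on both sides. So you have one new bond to watch and one bond that is lost, and those are the two distances you will follow along the path.

You need two conventions to read the numbers. For energies, unless something else is named, an energy here is an electronic energy at B3LYP-D3(BJ)/def2-SVP in the gas phase, and a barrier is counted from the minimum at the reactant end of the path. For bonds, charges are IAO charges and bond orders are Wiberg bond orders in the IAO basis.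

Put your eye on the pair C4 and O6 and on the bond C2-S8. At 2% of the stretch of the path in which the bonds change the electronic energy at B3LYP-D3(BJ)/def2-SVP in the gas phase is 3.3 kcal/mol above the minimum at the reactant end of the path, with C4-O6 at 2.63 Å (bond order 0.06), C2-S8 at 1.96 Å (0.74). Where does the transition state lie? The transition state lies at 51% of the stretch of the path in which the bonds change. How far have the bond changes come there? Judged by how far the bond changes have come at the transition state, 47% on average (under 40% early, over 60% late), the transition state is central; the per cent of the stretch says where it lies on the way, which is another measure. Along the path the bonds change in one stage. How high is that saddle point? The calculation gives a barrier of 13.8 kcal/mol in electronic energy above the minimum at the reactant end of the path at B3LYP-D3(BJ)/def2-SVP in the gas phase. Beside it stands a barrier of 26.6 kcal/mol in electronic energy above the minimum at the reactant end of the path at ωB97M-V/def2-TZVP//B3LYP-D3(BJ)/def2-SVP in the gas phase.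

Now return to the pair C4 and O6 and to C2-S8. At 98% of the stretch of the path in which the bonds change the electronic energy at B3LYP-D3(BJ)/def2-SVP in the gas phase is 1.0 kcal/mol below the minimum at the reactant end of the path, with C4-O6 at 1.46 Å (bond order 0.91), C2-S8 at 2.90 Å (0.04). The point at 98% of that stretch is not the path's end: its energy stands 8.4 kcal/mol above the minimum at the product end of the path. The step has a reaction energy in electronic energy between the minima at the two ends of the path at B3LYP-D3(BJ)/def2-SVP in the gas phase that comes to -9.4 kcal/mol. A basis as small as def2-SVP describes oxidised sulfur poorly. With the geometries unchanged, a better level, ωB97M-V/def2-TZVP, gives this step a reaction energy of +0.8 kcal/mol. By experiment, the equilibrium between an allylic sulfoxide and its sulfenate usually lies on the side of the sulfoxide.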